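What is one barrier worth for a step like this when two kinds of calculation stand side by side, and what do I allow for on the next step of its kind?

Read the groups off the drawing, beginning with the reaction itself: `CC(=O)/[CH:9]=[N+:1](/C)[O-:7].CC(=O)O[CH:2]=[CH2:5]>>CC(=O)O[C@@H:2]1[O:7][N:1](C)[C@H:9](C(C)=O)[CH2:5]1`. As drawn, from left to right, this step is a 1,3-dipolar cycloaddition of a nitrone to an alkene.

In the nitrone, C9 carries one hydrogen and an acetyl group, and a double bond joins it to N1. N1 bears a methyl group and O7; it has the formal positive charge, and O7, with no other neighbour, has the formal negative charge. The reacting chain of this partner is therefore C9, N1 and O7. In the alkene, C2 carries one hydrogen and the oxygen of an acetoxy group, and C5 is a methylene end with two hydrogens.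

Two bonds form in this step: C9-C5 joins the nitrone carbon to the methylene end, and O7-C2 joins the nitrone oxygen to the carbon with the acetoxy group. C9-N1 drops to a single bond, and C5-C2 drops to a single bond. At the saddle point the reacting atoms form a ring of five atoms, and the arrangement is exo, with the carbonyl of the acetyl group on C9 turned s-trans to the C9-N1 bond. The product has a new five-membered ring running through O7, N1, C9, C5 and C2, with no formal charge on N1 or O7. C2 now bears the acetoxy group and O7, and C9 bears the acetyl group and C5.

Counted from the separated molecules: electronic energies, gas phase, geometries from B3LYP-D3(BJ)/def2-SVP throughout. -1.2 kcal/mol: by so much this step's barrier moves from M06-2X/def2-TZVP, 12.0 kcal/mol, to ωB97M-V/def2-TZVP, 10.8 kcal/mol. Its class, 299 steps computed alike, has a median of -0.7 kcal/mol for that change, with eight of ten from -1.3 kcal/mol to -0.2 kcal/mol: this step lies inside that span. Add the class's median to a barrier at M06-2X/def2-TZVP: in eight of ten or more of these steps the sum lay within 0.6 kcal/mol of the barrier at ωB97M-V/def2-TZVP; on a next step of the class allow for as much. For this step the sum is 11.3 kcal/mol and the barrier at ωB97M-V/def2-TZVP 10.8 kcal/mol: 0.5 kcal/mol apart, within the allowance.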